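How high is the barrier of this step, and which of the several numbers on offer is the barrier?

Begin with what sits on the reacting atoms in `C/[N:7]=[N+:3](\C)[N-:4]C(=O)CC#N.CO[C:2]#[CH:8]>>CO[C:2]1=[CH:8][N:4](C(=O)CC#N)[N:3](C)[N:7]1C`. N7 carries a methyl group and is drawn with a double bond to N3, which carries another methyl group and the formal positive charge. N4 carries the formal negative charge and the cyanoacetyl group. In the alkyne, C2 carries the methoxy group and C8 carries a hydrogen. The step drawn here, read from left to right, is a 1,3-dipolar cycloaddition of an azimine to an alkyne. Two bonds form, N7-C2 and N4-C8, and they close a ring of five atoms. C2 and C8 stay joined by a double bond in the product as drawn.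

The forecaster reasoned that the acyl group on N4 would lower the empty orbital of the dipole and that the methoxy group would raise the filled orbital of the alkyne. The forecaster judged that a small gap between these orbitals would keep the barrier down. The forecaster argued that two new carbon-nitrogen bonds and the loss of the charge separation would release energy. The weak nitrogen-nitrogen single bonds of the product should trim that release.

Several numbers belong to one saddle point, so let us walk through them in order. For the numbers that come now, unless something else is named, an energy here is an electronic energy at ωB97M-V/def2-TZVP on geometries from B3LYP-D3(BJ)/def2-SVP in the gas phase, and a barrier is counted from the separated molecules. On that count the step has a 10.1 kcal/mol barrier in electronic energy above the separated molecules at ωB97M-V/def2-TZVP//B3LYP-D3(BJ)/def2-SVP in the gas phase. The blind forecast of 13.0 kcal/mol for the barrier in electronic energy above the separated molecules at ωB97M-V/def2-TZVP//B3LYP-D3(BJ)/def2-SVP in the gas phase came out 2.9 kcal/mol too high.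

Zero-point energy is the next term, and with it the same saddle point carries an 11.0 kcal/mol barrier in electronic energy with zero-point energy above the separated molecules at ωB97M-V/def2-TZVP//B3LYP-D3(BJ)/def2-SVP in the gas phase. The enthalpy of activation is the heat taken up at constant pressure in going from the starting molecules to the transition state. For this step the calculation has a 10.6 kcal/mol barrier in enthalpy above the separated molecules at ωB97M-V/def2-TZVP//B3LYP-D3(BJ)/def2-SVP in the gas phase. Harmonic free energy brings a 23.5 kcal/mol barrier in free energy (harmonic, 1 atm) above the separated molecules at ωB97M-V/def2-TZVP//B3LYP-D3(BJ)/def2-SVP in the gas phase. With the low modes treated after Grimme, the step shows a 24.2 kcal/mol barrier in free energy (low modes after Grimme, 1 atm) above the separated molecules at ωB97M-V/def2-TZVP//B3LYP-D3(BJ)/def2-SVP in the gas phase. Changing the standard state gives a 21.6 kcal/mol barrier in free energy (harmonic, 1 M) above the separated molecules at ωB97M-V/def2-TZVP//B3LYP-D3(BJ)/def2-SVP in the gas phase. The same change to the Grimme treatment gives a 22.3 kcal/mol barrier in free energy (low modes after Grimme, 1 M) above the separated molecules at ωB97M-V/def2-TZVP//B3LYP-D3(BJ)/def2-SVP in the gas phase.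

So far every count began at the separated molecules. The complex of the two partners is a second starting point. Counted from there, the step has a 15.5 kcal/mol barrier in electronic energy above the complex of the two partners at ωB97M-V/def2-TZVP//B3LYP-D3(BJ)/def2-SVP in the gas phase. The Grimme treatment from that same zero gives a 17.8 kcal/mol barrier in free energy (low modes after Grimme, 1 atm) above the complex of the two partners at ωB97M-V/def2-TZVP//B3LYP-D3(BJ)/def2-SVP in the gas phase. How far apart do the two zeros lie? Counted from the complex of the two partners the barrier in electronic energy at B3LYP-D3(BJ)/def2-SVP in the gas phase is 7.2 kcal/mol higher than counted from the separated molecules. Keep basis-set superposition in mind: with a double-zeta basis, partners that sit close use each other's basis functions, so the complex and the saddle point both come out a few kcal/mol too low relative to the separated molecules.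

Where the step leads is the last question. The path has a reaction energy in electronic energy between the minima at the two ends of the path at ωB97M-V/def2-TZVP//B3LYP-D3(BJ)/def2-SVP in the gas phase that comes to -60.9 kcal/mol. The calculation shows a reaction energy in electronic energy between the minima at the two ends of the path at B3LYP-D3(BJ)/def2-SVP in the gas phase that comes to -59.6 kcal/mol. The step brings a reaction energy in electronic energy between the separate, relaxed molecules of the two sides at ωB97M-V/def2-TZVP//B3LYP-D3(BJ)/def2-SVP in the gas phase that comes to -70.8 kcal/mol. The blind forecast of -40.0 kcal/mol for the reaction energy in electronic energy between the separate, relaxed molecules of the two sides at ωB97M-V/def2-TZVP//B3LYP-D3(BJ)/def2-SVP in the gas phase came out 30.8 kcal/mol too high.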